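`CC[C:8](=[O:6])[C:7](C(F)(F)F)([O-:3])[C:2](F)(F)F`

Start with the carbinol carbon. C7 carries the negatively charged oxygen O3 and two trifluoromethyl groups, one of them attached through its carbon C2. Next to it stands the ketone carbon C8, with its double bond to O6 and an ethyl group. The species is a single anion, and the right-hand side holds the same atoms joined another way: `CC[C:8](=[O:6])[C:7](C(F)(F)F)([O-:3])[C:2](F)(F)F>>CC[C@@:8]([O-:6])([C:7](C(F)(F)F)=[O:3])[C:2](F)(F)F`.

The step drawn here, read from left to right, is an alpha-ketol rearrangement of an alkoxide, a carbon group passing from the carbinol carbon to the carbonyl carbon.

Reading across the arrow, C7-C2 breaks and C2-C8 forms, which moves one trifluoromethyl group over to C8. O3-C7 rises to a double bond and C8-O6 drops to a single bond, and the negative charge now stands on O6. The ethyl group stays on C8, the other trifluoromethyl group stays on C7, and C8 ends up carrying four different groups.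

For anyone planning around this shift, the open questions are plain ones. How high is the saddle point between the two alkoxides? Is that one number, or does it depend on the kind of energy quoted and on the level of theory? And where does the step end, measured from its start?

Unless the sentence names something else, read every energy as electronic energy at ωB97M-V/def2-TZVP on geometries from B3LYP-D3(BJ)/ma-def2-SVP (with p functions on hydrogen) in a conductor-like polarizable continuum model of water and every barrier as measured from the reactant at its lowest located minimum; the geometries were optimised in that medium too. The calculation finds a barrier of 31.0 kcal/mol above the reactant at its lowest located minimum, in electronic energy at ωB97M-V/def2-TZVP//B3LYP-D3(BJ)/ma-def2-SVP (with p functions on hydrogen) in a conductor-like polarizable continuum model of water.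

Now take the same saddle point and change the kind of energy. Zero-point energy in the count brings a barrier of 30.0 kcal/mol above the reactant at its lowest located minimum, in electronic energy with zero-point energy at ωB97M-V/def2-TZVP//B3LYP-D3(BJ)/ma-def2-SVP (with p functions on hydrogen) in a conductor-like polarizable continuum model of water. The enthalpy of activation is the heat content of the saddle point minus that of the reactant, with vibrational and thermal energy counted in at constant pressure. For enthalpy, the computed figure is a barrier of 30.1 kcal/mol above the reactant at its lowest located minimum, in enthalpy at ωB97M-V/def2-TZVP//B3LYP-D3(BJ)/ma-def2-SVP (with p functions on hydrogen) in a conductor-like polarizable continuum model of water. Free energy comes next, with a barrier of 29.7 kcal/mol above the reactant at its lowest located minimum, in free energy (harmonic, 1 atm) at ωB97M-V/def2-TZVP//B3LYP-D3(BJ)/ma-def2-SVP (with p functions on hydrogen) in a conductor-like polarizable continuum model of water. Treating the low modes separately gives a barrier of 29.7 kcal/mol above the reactant at its lowest located minimum, in free energy (low modes after Grimme, 1 atm) at ωB97M-V/def2-TZVP//B3LYP-D3(BJ)/ma-def2-SVP (with p functions on hydrogen) in a conductor-like polarizable continuum model of water. Moving the standard state gives a barrier of 29.7 kcal/mol above the reactant at its lowest located minimum, in free energy (harmonic, 1 M) at ωB97M-V/def2-TZVP//B3LYP-D3(BJ)/ma-def2-SVP (with p functions on hydrogen) in a conductor-like polarizable continuum model of water, and moving it with the low-mode treatment in place gives a barrier of 29.7 kcal/mol above the reactant at its lowest located minimum, in free energy (low modes after Grimme, 1 M) at ωB97M-V/def2-TZVP//B3LYP-D3(BJ)/ma-def2-SVP (with p functions on hydrogen) in a conductor-like polarizable continuum model of water.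

Now keep the geometries and change only the level of theory. The barrier in electronic energy above the reactant at its lowest located minimum in a conductor-like polarizable continuum model of water, always with the saddle point and the minima on both sides as optimised at B3LYP-D3(BJ)/ma-def2-SVP (with p functions on hydrogen), comes to 26.2 kcal/mol at B3LYP-D3(BJ)/ma-def2-SVP (with p functions on hydrogen), 31.7 kcal/mol at M06-2X/def2-TZVP, 29.9 kcal/mol at ωB97X-D/def2-TZVP and 31.0 kcal/mol at ωB97M-V/def2-TZVP.

That leaves the far end of the path. The step has a reaction energy of 10.9 kcal/mol between the minima at the two ends of the path, in electronic energy at B3LYP-D3(BJ)/ma-def2-SVP (with p functions on hydrogen) in a conductor-like polarizable continuum model of water. It also has a reaction energy of 11.6 kcal/mol between the minima at the two ends of the path, in electronic energy at ωB97M-V/def2-TZVP//B3LYP-D3(BJ)/ma-def2-SVP (with p functions on hydrogen) in a conductor-like polarizable continuum model of water.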